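Which groups sit at the reacting atoms? The alkyne `[CH:2]#[C:5]C(C)(C)C(=O)OCC` ends in C2, which bears one hydrogen; the inner alkyne carbon C5 is bonded to a quaternary carbon that holds two methyl groups and the ethyl ester group. The sulfenic acid `C[S:8][OH:9]` has a methyl group and O9 on S8, and H9 on O9.

How do the two molecules meet in the drawing? With labels on the reacting atoms, the step is `CCOC(=O)C(C)(C)[C:5]#[CH:2].C[S:8][OH:9]>>CCOC(=O)C(C)(C)/[CH:5]=[CH:2]/[S@:8](C)=[O:9]`.

The step drawn here, read from left to right, is a syn addition of a sulfenic acid to an alkyne over five centres, giving the vinyl sulfoxide.

Which atoms are the five centres? They are C5, C2, S8, O9 and H9. C2-S8 forms, joining the terminal carbon to sulfur; O9-H9 breaks, and C5-H9 forms, placing that hydrogen on the carbon next to the quaternary centre.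

What is new in the product? C5-C2, a triple bond in the alkyne, is a double bond here, with S8 and H9 drawn on the same side of it. S8-O9 goes from a single to a double bond. S8 now bears C2, its methyl group and O9, the oxygen of the sulfoxide, and it is drawn as a stereocentre.

Gas phase, electronic energies, barriers from the separated molecules; the geometries come from B3LYP-D3(BJ)/def2-SVP.

From B3LYP/def2-SVP to B3LYP-D3(BJ)/def2-SVP this step's barrier goes from 14.6 kcal/mol to 7.3 kcal/mol: by -7.3 kcal/mol. For that change the class's median is -6.4 kcal/mol over 338 steps computed alike; eight of ten lie between -9.1 kcal/mol and -5.1 kcal/mol; this step lies inside that span. On a next step computed alike the B3LYP/def2-SVP barrier and the class's median together estimate the barrier that B3LYP-D3(BJ)/def2-SVP would give, allowance 2.7 kcal/mol: eight of ten or more of the counted steps lay inside. By themselves this step's two barriers differ by 7.3 kcal/mol; the median puts the sum at 8.2 kcal/mol, a distance of 0.9 kcal/mol: within the allowance. The 338 steps counted include this step.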